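`[H]/[N:2]=[C:8](/N)[C:7](N)=[C:6](C)C`

Read off the drawing, C8 carries an amino group and a double bond to N2, which bears one hydrogen, C7 carries a second amino group, and C6, at the other end of the chain, carries two methyl groups: `[H]/[N:2]=[C:8](/N)[C:7](N)=[C:6](C)C>>C[C:6]1(C)[C:7]2(N)[NH:2][C:8]21N`. The bonds that change in this step: a carbon-carbon bond forms, a carbon-nitrogen bond forms, a carbon-carbon double bond becomes a single bond and a carbon-nitrogen double bond becomes a single bond; the members of its class, steps that start from one molecule, drawn from a public data set and recomputed here, share this pattern. The class takes in which changing bonds share an atom and leaves out all else in a structure; in size the members go up to 9 non-hydrogen atoms. The reactant is an open chain in which N2, C8, C7 and C6 stand in that sequence, with a double bond at each end and a single bond between C8 and C7. N2 and the amino group share C8, so that carbon is bonded to two nitrogens; its neighbour C7 is bonded to one nitrogen, and C6 to none. All three carbons of the chain bear only non-hydrogen substituents, and neither structure has a formal charge. Reactant and product are isomers. C8-C6 forms between the two carbons on either side of C7, and C7-N2 forms between the two atoms on either side of C8. C7-C6 drops to a single bond, and C8-N2 drops to a single bond. At the saddle point the reacting atoms C6, C7, C8 and N2 form a ring of four atoms. The product has two three-membered rings sharing the edge between C7 and C8: one ring holds C6 with its two methyl groups, the other holds N2 with its hydrogen, and C7 and C8 each bear one amino group. In this class one molecule passes through the saddle point; level, geometries and harmonic frequencies: B3LYP-D3(BJ)/def2-SVP, gas phase; both barriers count from the minimum at the reactant end of the path. At absolute zero the vibrations still hold energy, the zero-point energy; its change up to the saddle point corrects the electronic barrier. In electronic energy the barrier is 84.8 kcal/mol, with zero-point energy 82.3 kcal/mol: this step's correction comes to -2.5 kcal/mol. Four in five of 77 counted steps of the class show a correction from -2.8 kcal/mol to -0.5 kcal/mol, median -1.9 kcal/mol; this step's correction lies inside that range. On a further step of the class take 1.9 kcal/mol off the electronic barrier and keep a margin of 1.4 kcal/mol: that held in at least four of five counted steps. For this step the median correction gives 82.9 kcal/mol, the computed barrier 82.3 kcal/mol: a gap of 0.6 kcal/mol, inside the margin.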